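`CO[C:11](/[CH:1]=[CH:3]\[CH:4]=[CH:2]/[CH:9]=[CH2:5])=[CH2:8]`

The one bond that has to be made here is C5-C8, and the reaction as drawn is `CO[C:11](/[CH:1]=[CH:3]\[CH:4]=[CH:2]/[CH:9]=[CH2:5])=[CH2:8]>>CO/[C:11]1=[CH:1]/[CH:3]=[CH:4]\[CH:2]=[CH:9]/[CH2:5][CH2:8]1`. What has to be broken? Look closely and you will find that no bond breaks outright: the two methylene ends of the chain, C5 and C8, join, and the double bonds between them change places. Walk along the chain: C11-C8 drops to a single bond, C1-C11 rises to a double bond, C3-C1 drops to a single bond, C4-C3 rises to a double bond, C2-C4 drops to a single bond, C9-C2 rises to a double bond, and C5-C9 drops to a single bond. The product carries a ring of eight atoms, with the methoxy group on C11.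

As drawn, from left to right, this step is an 8 pi electrocyclic ring closure of an octatetraene. The barrier is counted from the lowest conformer of the tetraene; the reactant end of the computed path is a coiled form of the chain that lies above that conformer, so the small height over that end is not the barrier of the reaction.

The saddle point and the minima on both sides were optimised at B3LYP-D3(BJ)/def2-SVP, and every other level you meet today is a single point on those structures. So you have two open questions. How high is the barrier? And how far does that number differ from level to level?

Before any energy, you need the convention: what follows is electronic energy at B3LYP-D3(BJ)/def2-SVP in the gas phase, with each barrier counted from the reactant at its lowest located minimum, wherever nothing else is named. Start where the structures were found: the saddle point stands at a 13.0 kcal/mol barrier above the reactant at its lowest located minimum, in electronic energy at B3LYP-D3(BJ)/def2-SVP in the gas phase. What happens if you change the basis set alone? You then read a 13.7 kcal/mol barrier above the reactant at its lowest located minimum, in electronic energy at B3LYP-D3(BJ)/def2-TZVP//B3LYP-D3(BJ)/def2-SVP in the gas phase. And with another functional as well? That single point gives a 15.7 kcal/mol barrier above the reactant at its lowest located minimum, in electronic energy at ωB97X-D/def2-TZVP//B3LYP-D3(BJ)/def2-SVP in the gas phase.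

Now the reaction energies. Closing the ring comes out at a -12.8 kcal/mol reaction energy between the reactant and the product, each at its lowest located minimum, in electronic energy at B3LYP-D3(BJ)/def2-SVP in the gas phase. With the other basis set, you have a -9.7 kcal/mol reaction energy between the reactant and the product, each at its lowest located minimum, in electronic energy at B3LYP-D3(BJ)/def2-TZVP//B3LYP-D3(BJ)/def2-SVP in the gas phase. With the other functional as well, the step stands at a -15.6 kcal/mol reaction energy between the reactant and the product, each at its lowest located minimum, in electronic energy at ωB97X-D/def2-TZVP//B3LYP-D3(BJ)/def2-SVP in the gas phase.

How large are the shifts in the barrier, then? Take the levels in the same order. With B3LYP-D3(BJ)/def2-SVP as the reference, B3LYP-D3(BJ)/def2-TZVP//B3LYP-D3(BJ)/def2-SVP moves the barrier, counted from the reactant at its lowest located minimum, by no more than 0.7 kcal/mol, in electronic energy in the gas phase: the two values count as about the same. For the remaining level, with B3LYP-D3(BJ)/def2-SVP as the reference, ωB97X-D/def2-TZVP//B3LYP-D3(BJ)/def2-SVP gives a barrier, counted from the reactant at its lowest located minimum, that is 2.7 kcal/mol higher, in electronic energy in the gas phase.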